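The reaction as drawn is `CC(=O)Oc1ccc[c:2]([O:9][C:1](C)=[S:4])c1>>CC(=O)Oc1ccc[c:2]([S:4][C:1](C)=[O:9])c1`. Start with the left-hand side. The benzene ring carries two groups, with one ring carbon between them: an acetate ester and, on C2, the oxygen O9. O9 ties the ring to C1, and C1 carries a methyl group and a double bond to S4. On the right-hand side, C2 carries S4, and C1 keeps its methyl group but now has its double bond to O9. As drawn, from left to right, this step is a 1,3 shift of an aryl group from oxygen to sulfur in O-aryl thiono compounds. Reading the two sides against each other, C2-S4 forms and C2-O9 breaks. C1-S4 drops to a single bond, and O9-C1 rises to a double bond.

How high is the pass between these two structures? When a chemist quotes that height, which kind of energy stands behind it, and what happens to the figure from one kind to the next? And where does the step end up?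

For the energies that come next, unless something else is named, barriers are counted from the reactant at its lowest located minimum and given in electronic energy, in the gas phase, at ωB97M-V/def2-TZVP//B3LYP-D3(BJ)/def2-SVP. The calculation finds a barrier that comes to 43.7 kcal/mol in electronic energy above the reactant at its lowest located minimum at ωB97M-V/def2-TZVP//B3LYP-D3(BJ)/def2-SVP in the gas phase. The next kind of energy on the ladder brings in the zero-point energy. With it, this rearrangement has a barrier that comes to 41.9 kcal/mol in electronic energy with zero-point energy above the reactant at its lowest located minimum at ωB97M-V/def2-TZVP//B3LYP-D3(BJ)/def2-SVP in the gas phase.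

The enthalpy of activation is the heat content of the transition state minus that of the reactant, thermal motion included, at constant pressure. For this step, the computed value is a barrier that comes to 41.9 kcal/mol in enthalpy above the reactant at its lowest located minimum at ωB97M-V/def2-TZVP//B3LYP-D3(BJ)/def2-SVP in the gas phase. Free energy is the next kind to look at, and here the step has a barrier that comes to 41.9 kcal/mol in free energy (harmonic, 1 atm) above the reactant at its lowest located minimum at ωB97M-V/def2-TZVP//B3LYP-D3(BJ)/def2-SVP in the gas phase.

The low vibrational modes can be given their own treatment. That treatment yields a barrier that comes to 41.9 kcal/mol in free energy (low modes after Grimme, 1 atm) above the reactant at its lowest located minimum at ωB97M-V/def2-TZVP//B3LYP-D3(BJ)/def2-SVP in the gas phase.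

The last choice on the ladder is the standard state. With the change of standard state, the harmonic treatment yields a barrier that comes to 41.9 kcal/mol in free energy (harmonic, 1 M) above the reactant at its lowest located minimum at ωB97M-V/def2-TZVP//B3LYP-D3(BJ)/def2-SVP in the gas phase. The low-mode treatment, at that same standard state, yields a barrier that comes to 41.9 kcal/mol in free energy (low modes after Grimme, 1 M) above the reactant at its lowest located minimum at ωB97M-V/def2-TZVP//B3LYP-D3(BJ)/def2-SVP in the gas phase.

Where does the step lead once the pass is crossed? The step has a reaction energy that comes to -10.7 kcal/mol in electronic energy between the minima at the two ends of the path at B3LYP-D3(BJ)/def2-SVP in the gas phase. It also has a reaction energy that comes to -11.6 kcal/mol in electronic energy between the minima at the two ends of the path at ωB97M-V/def2-TZVP//B3LYP-D3(BJ)/def2-SVP in the gas phase.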